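`CC[C:9]1=[CH:3][N:1](C)[C:7](=[O:8])[C:5]1=O`

Two bonds concern us on this board, N1-C7 and C7-C5, and here is the reaction as drawn: `CC[C:9]1=[CH:3][N:1](C)[C:7](=[O:8])[C:5]1=O>>CC[C:9](/[CH:3]=[N:1]/C)=[C:5]=O.[C-:7]#[O+:8]`. As drawn, from left to right, this step is a loss of carbon monoxide from a pyrrole-2,3-dione to an imidoylketene. Both of those bonds break, and C7 leaves the ring with O8 attached, as carbon monoxide. The ring of the reactant has five atoms, and what stays behind is an open chain. Around the gap, N1-C3 rises to a double bond, C9-C3 drops to a single bond and C5-C9 rises to a double bond, while the departing C7-O8 rises to a triple bond. C5 keeps its oxygen and becomes the ketene carbon.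

Now let us ask what the climb to the saddle point amounts to. How high is it? And when a colleague quotes the barrier, which barrier is meant: what changes with the kind of energy, and what changes with the place we count from? We need a convention before any number: the level is ωB97M-V/def2-TZVP//B3LYP-D3(BJ)/def2-SVP in the gas phase, the energies are given in electronic energy and a barrier is counted from the reactant at its lowest located minimum, unless something else is named. With that agreed, the calculation finds a barrier that comes to 44.8 kcal/mol above the reactant at its lowest located minimum, in electronic energy at ωB97M-V/def2-TZVP//B3LYP-D3(BJ)/def2-SVP in the gas phase.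

We walk through the kinds of energy one at a time. Zero-point energy is the vibrational energy that a molecule retains even in its lowest vibrational state. Including it, we arrive at a barrier that comes to 41.3 kcal/mol above the reactant at its lowest located minimum, in electronic energy with zero-point energy at ωB97M-V/def2-TZVP//B3LYP-D3(BJ)/def2-SVP in the gas phase. Enthalpy is next on the board, with a barrier that comes to 42.1 kcal/mol above the reactant at its lowest located minimum, in enthalpy at ωB97M-V/def2-TZVP//B3LYP-D3(BJ)/def2-SVP in the gas phase. Free energy comes after that, and we write down a barrier that comes to 39.6 kcal/mol above the reactant at its lowest located minimum, in free energy (harmonic, 1 atm) at ωB97M-V/def2-TZVP//B3LYP-D3(BJ)/def2-SVP in the gas phase. The treatment of the low modes is the next thing to change, and beside that entry we put a barrier that comes to 40.2 kcal/mol above the reactant at its lowest located minimum, in free energy (low modes after Grimme, 1 atm) at ωB97M-V/def2-TZVP//B3LYP-D3(BJ)/def2-SVP in the gas phase. The standard state remains, and the column ends with a barrier that comes to 39.6 kcal/mol above the reactant at its lowest located minimum, in free energy (harmonic, 1 M) at ωB97M-V/def2-TZVP//B3LYP-D3(BJ)/def2-SVP in the gas phase and a barrier that comes to 40.2 kcal/mol above the reactant at its lowest located minimum, in free energy (low modes after Grimme, 1 M) at ωB97M-V/def2-TZVP//B3LYP-D3(BJ)/def2-SVP in the gas phase.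

From where is all this counted? The path has its own starting point, and there the calculation places a barrier that comes to 44.8 kcal/mol above the minimum at the reactant end of the path, in electronic energy at ωB97M-V/def2-TZVP//B3LYP-D3(BJ)/def2-SVP in the gas phase.

Where does the step lead? The step carries a 37.2 kcal/mol reaction energy between the minima at the two ends of the path, in electronic energy at B3LYP-D3(BJ)/def2-SVP in the gas phase. The same step carries a 28.9 kcal/mol reaction energy between the minima at the two ends of the path, in electronic energy at ωB97M-V/def2-TZVP//B3LYP-D3(BJ)/def2-SVP in the gas phase.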